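Which of the two orientations in the addition of `C#[N+][S-]` to `C1=C(c2ncco2)CCCC1` has the lower barrier, and how do the two transition states differ?

The answer starts from the structures as drawn. In `[CH:2]#[N+:4][S-:5]` the carbon C2 carries one hydrogen and is triply bonded to N4. S5 stands on the other side of N4, with a plus sign drawn at N4 and a minus sign at S5. In `c1coc([C:7]2=[CH:1]CCCC2)n1` the double bond C7-C1 lies inside a six-membered carbocycle. C7 carries the oxazole ring, joined through the ring carbon between oxygen and nitrogen, and C1 carries one hydrogen. Next to each of the two alkene carbons stands a methylene group of the carbocycle.

The three-atom unit C2, N4, S5 can add across C7-C1 in two ways. Path 2 is `[CH:2]#[N+:4][S-:5].c1coc([C:7]2=[CH:1]CCCC2)n1>>c1coc([C@@:7]23CCCC[C@@H:1]2[S:5][N:4]=[CH:2]3)n1`: C2-C7 forms and S5-C1 forms. Path 1 is `[CH:2]#[N+:4][S-:5].c1coc([C:7]2=[CH:1]CCCC2)n1>>c1coc([C@@:7]23CCCC[C@@H:1]2[CH:2]=[N:4][S:5]3)n1`: C2-C1 forms and S5-C7 forms. The two ends of the unit trade places between the paths. On both, C7-C1 drops to a single bond, and C2-N4 is drawn as a double bond in the product. Each product has a five-membered ring fused to the six-membered carbocycle, with sulfur and nitrogen next to each other. In `[CH:2]1=[N:4][S:5][C@H:1]2CCCC[C@@:7]12c1ncco1` the oxazole-bearing carbon is bonded to C2, and in `[CH:2]1=[N:4][S:5][C@:7]2(c3ncco3)CCCC[C@H:1]12` it is bonded to S5.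

From these structures the forecaster reasoned that the oxazolyl group on C7 would polarize the alkene. It mistook C2 for the nucleophilic end, which in a nitrile sulfide is the sulfur, and so reasoned that C2 would prefer to bond to C1. It thought that S5, large and soft, would be the natural partner for C7. The forecaster argued that a new C2-C7 bond would build a quaternary centre at a carbon already attached to two ring carbons and the oxazolyl group, and that S5 with its long bonds would sit at that carbon more easily. The forecaster expected that path 1 would have the lower barrier.

Energies are given in electronic energy at ωB97M-V/def2-TZVP//B3LYP-D3(BJ)/def2-SVP in the gas phase, unless something else is named, and a barrier is counted from the separated molecules. On the two barriers, the blind forecast that path 1 would have the lower barrier does not hold: the barrier in electronic energy above the separated molecules at ωB97M-V/def2-TZVP//B3LYP-D3(BJ)/def2-SVP in the gas phase on path 2, 11.1 kcal/mol, and that on path 1, 10.9 kcal/mol, are about the same. The barrier in electronic energy above the separated molecules at ωB97M-V/def2-TZVP//B3LYP-D3(BJ)/def2-SVP in the gas phase of path 1 and that of path 2 lie 0.2 kcal/mol apart, which counts as about the same. Path 1 and path 2 lie too close to name a winner. Toward the products, the reaction energy in electronic energy between the separate, relaxed molecules of the two sides at ωB97M-V/def2-TZVP//B3LYP-D3(BJ)/def2-SVP in the gas phase on path 2, -48.5 kcal/mol, and that on path 1, -48.4 kcal/mol, are about the same.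

The next question is the shape of the two transition states, and here charges are IAO charges and bond orders are Wiberg bond orders in the IAO basis, at B3LYP-D3(BJ)/def2-SVP. The transition state is early in both paths. For the pair C2-C7 and S5-C1, the two forming bonds have made 32% of their change in bond order on average at the transition state of path 2. For the pair C2-C1 and S5-C7, the two forming bonds have made 27% of their change in bond order on average at the transition state of path 1. Compared across the paths, the synchronicity at the transition state of path 2, 0.98, is larger than that at the transition state of path 1, 0.71. Within path 1, C2-C1 is further along than S5-C7 at the transition state of path 1.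

The charges come next, atom by atom. For the carbon end of the three-atom unit, the charge on C2 at the transition state of path 2, -0.03 e, and that at the transition state of path 1, -0.03 e, are about the same. For the sulfur end, the charge on S5 at the transition state of path 1, -0.02 e, is more negative than that at the transition state of path 2, 0.02 e. The alkene carbons of path 2 carry -0.04 e on C7 at the transition state of path 2 and -0.11 e on C1. The alkene carbons of path 1 carry -0.14 e on C1 at the transition state of path 1 and 0.00 e on C7.

A second pair of barriers remains: the barrier in electronic energy above the separated molecules at B3LYP-D3(BJ)/def2-SVP in the gas phase on path 2, 6.9 kcal/mol, is higher than that on path 1, 4.9 kcal/mol.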